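Start with the groups on the atoms that react, and keep the whole step in front of you as drawn: `C[C:2]1(C)[CH2:4][N:7](c2c(F)c(F)c(F)c(F)c2F)[C:5]1=O>>C[C:2](C)=[CH2:4].O=[C:5]=[N:7]c1c(F)c(F)c(F)c(F)c1F`. As drawn, from left to right, this step is a [2+2] cycloreversion of a beta-lactam to an alkene and an isocyanate. What sits on C2? Two methyl groups, so that carbon carries no hydrogen, and its remaining two bonds run to C4 and C5. And on C4? Two hydrogens: it is a methylene carbon, joined to C2 and N7. What do you find on N7? A pentafluorophenyl ring, with fluorine at all five free positions of the benzene ring, bonded directly to the nitrogen, which carries no hydrogen either. C5 is the carbonyl carbon of the lactam, joined to C2 and N7. Count the ring of the reactant and you reach four atoms, three carbons and one nitrogen. Which bonds change, then? Two ring bonds break, C2-C5 and C4-N7, and these two share no atom. What is new? C2-C4 rises to a double bond: that is the alkene, with C2 bearing the two methyl groups and C4 now a terminal methylene. N7-C5 rises to a double bond: that is the isocyanate, with C5 now flanked by N7 and its oxygen, and N7 bearing the pentafluorophenyl ring and C5 alone.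

Gas phase, electronic energies, barriers from the reactant at its lowest located minimum; the geometries come from B3LYP-D3(BJ)/def2-SVP. This step's barrier reads 52.5 kcal/mol at B3LYP-D3(BJ)/def2-SVP and 47.8 kcal/mol at B3LYP-D3(BJ)/def2-TZVP, a move by -4.7 kcal/mol. The class's own record, 46 steps computed alike: a median move of -4.9 kcal/mol, eight of ten from -5.3 kcal/mol to -4.2 kcal/mol: this step lies inside that span. For a next step computed alike, put the B3LYP-D3(BJ)/def2-TZVP barrier at the B3LYP-D3(BJ)/def2-SVP barrier plus the class's median, allowance 0.7 kcal/mol: in the class itself that held for eight of ten or more of the steps. Taken as it is, this step's barrier at B3LYP-D3(BJ)/def2-SVP misses the one at B3LYP-D3(BJ)/def2-TZVP by 4.7 kcal/mol; once the median is added the distance is 0.2 kcal/mol (the sum: 47.6 kcal/mol): within the allowance. None of the 46 steps counted is this step.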